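In the reactant `[H]/N=[C:4]1\[O:9]C[CH:2]=[C:7]1N` the atoms C4, O9, a methylene carbon, C2 and C7 make up a five-membered ring. C4 carries an exocyclic imine nitrogen with its hydrogen and is bonded to the ring oxygen O9. C7 carries an amino group and is drawn with a double bond to C2. C2 holds one hydrogen and sits next to the methylene carbon, whose other neighbour is O9.

What has to happen to reach `N=[C:4]=[C:7](N)[CH:2]1C[O:9]1`? The product has a three-membered ring of C2, the methylene carbon and O9, so C2-O9 forms. The oxygen is no longer attached to the imine carbon, so C4-O9 breaks. C7-C2 drops to a single bond, and C4-C7 rises to a double bond, which leaves C4 doubly bonded to both nitrogen and C7.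

Which atoms take part at the saddle point? C2, O9, C4 and C7 form a ring of four atoms there.

How high is the barrier, and what does each named level give for it? The saddle point and the minima on both sides were optimised at B3LYP-D3(BJ)/def2-SVP, and the other levels are single points on those structures. One convention comes before any energy: barriers are counted from the minimum at the reactant end of the path; unless something else is named they are given in electronic energy, in the gas phase, at B3LYP-D3(BJ)/def2-SVP.

For the barrier itself, on the geometries optimised at B3LYP-D3(BJ)/def2-SVP, the saddle point's and those of the minima on both sides, the barrier in electronic energy above the minimum at the reactant end of the path in the gas phase comes to 94.0 kcal/mol at B3LYP-D3(BJ)/def2-SVP, 93.9 kcal/mol at B3LYP/def2-SVP and 96.6 kcal/mol at ωB97M-V/def2-TZVP.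

What separates the two ends of the path? At the level of the optimisation the calculation finds a reaction energy of 58.8 kcal/mol in electronic energy between the minima at the two ends of the path at B3LYP-D3(BJ)/def2-SVP in the gas phase. Next to it stands a reaction energy of 57.8 kcal/mol in electronic energy between the minima at the two ends of the path at B3LYP/def2-SVP//B3LYP-D3(BJ)/def2-SVP in the gas phase. The third value is a reaction energy of 56.3 kcal/mol in electronic energy between the minima at the two ends of the path at ωB97M-V/def2-TZVP//B3LYP-D3(BJ)/def2-SVP in the gas phase.

How does the barrier at each of the other levels stand against that of the optimisation? For one of them, in electronic energy in the gas phase, the change from B3LYP-D3(BJ)/def2-SVP to B3LYP/def2-SVP//B3LYP-D3(BJ)/def2-SVP moves the barrier, counted from the minimum at the reactant end of the path, by 0.0 kcal/mol, which counts as about the same. For the other, in electronic energy in the gas phase, the change from B3LYP-D3(BJ)/def2-SVP to ωB97M-V/def2-TZVP//B3LYP-D3(BJ)/def2-SVP raises the barrier, counted from the minimum at the reactant end of the path, by 2.6 kcal/mol.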